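Note to self, bonds to make and break in `COc1ccc([C:6]#[N+:1][CH-:5][C:3](OC)=[O:2])cc1>>COc1ccc(-[c:6]2[o:2][c:3](OC)[cH:5][n:1]2)cc1`: C6-O2 forms, and no bond is lost outright. C3-O2 drops to a single bond and C5-C3 rises to a double bond. C6-N1 is drawn triple on the left and sits in the ring on the right. The ring of the product has five atoms. O2 starts as the carbonyl oxygen on C3, and C5 stands between C3 and N1 in both drawings. N1 carries the formal plus charge and C5 the formal minus charge; the product carries neither. C6 keeps its methoxyphenyl group, C3 keeps its methoxy group, and C5 keeps its hydrogen. The step drawn here, read from left to right, is a ring closure of a C-acyl nitrile ylide to an oxazole.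

The saddle point and the minima on both sides were optimised at B3LYP-D3(BJ)/def2-SVP, and every other level here is a single point on those geometries. Two questions stay open. How high is the saddle point on the way to C6-O2? How far does that height differ from level to level?

Unless something else is named, barriers are counted from the reactant at its lowest located minimum and given in electronic energy, in the gas phase, at B3LYP-D3(BJ)/def2-SVP.

Take the basis set on its own: going from B3LYP-D3(BJ)/def2-SVP to B3LYP-D3(BJ)/6-31G(d)//B3LYP-D3(BJ)/def2-SVP, in electronic energy in the gas phase, moves the barrier, counted from the reactant at its lowest located minimum, by 0.6 kcal/mol: the two values count as about the same. Now a change of functional and basis set at once: going from B3LYP-D3(BJ)/def2-SVP to PBE0-D3(BJ)/def2-TZVP//B3LYP-D3(BJ)/def2-SVP, in electronic energy in the gas phase, moves the barrier, counted from the reactant at its lowest located minimum, by 0.2 kcal/mol: the two values count as about the same. Then a third functional, on the basis set of the geometry's own level: going from B3LYP-D3(BJ)/def2-SVP to ωB97X-D/def2-SVP//B3LYP-D3(BJ)/def2-SVP, in electronic energy in the gas phase, moves the barrier, counted from the reactant at its lowest located minimum, by 0.7 kcal/mol: the two values count as about the same. The remaining level changes both again: going from B3LYP-D3(BJ)/def2-SVP to ωB97X-D/6-311+G(d,p)//B3LYP-D3(BJ)/def2-SVP, in electronic energy in the gas phase, raises the barrier, counted from the reactant at its lowest located minimum, by 1.2 kcal/mol.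

Now the heights themselves, in the same order. The step faces a barrier that comes to 7.9 kcal/mol in electronic energy above the reactant at its lowest located minimum at B3LYP-D3(BJ)/def2-SVP in the gas phase. With the basis set swapped, it shows a barrier that comes to 7.3 kcal/mol in electronic energy above the reactant at its lowest located minimum at B3LYP-D3(BJ)/6-31G(d)//B3LYP-D3(BJ)/def2-SVP in the gas phase. The second functional brings a barrier that comes to 7.7 kcal/mol in electronic energy above the reactant at its lowest located minimum at PBE0-D3(BJ)/def2-TZVP//B3LYP-D3(BJ)/def2-SVP in the gas phase. The third functional has a barrier that comes to 8.6 kcal/mol in electronic energy above the reactant at its lowest located minimum at ωB97X-D/def2-SVP//B3LYP-D3(BJ)/def2-SVP in the gas phase. Its other basis set comes with a barrier that comes to 9.1 kcal/mol in electronic energy above the reactant at its lowest located minimum at ωB97X-D/6-311+G(d,p)//B3LYP-D3(BJ)/def2-SVP in the gas phase.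

What separates the two ends of the step, the ylide and the oxazole? The geometry's own level has a reaction energy of -21.5 kcal/mol in electronic energy between the reactant and the product, each at its lowest located minimum at B3LYP-D3(BJ)/def2-SVP in the gas phase. Next in the order stands a reaction energy of -22.4 kcal/mol in electronic energy between the reactant and the product, each at its lowest located minimum at B3LYP-D3(BJ)/6-31G(d)//B3LYP-D3(BJ)/def2-SVP in the gas phase. The second functional comes with a reaction energy of -25.6 kcal/mol in electronic energy between the reactant and the product, each at its lowest located minimum at PBE0-D3(BJ)/def2-TZVP//B3LYP-D3(BJ)/def2-SVP in the gas phase. For the third functional, there is a reaction energy of -27.4 kcal/mol in electronic energy between the reactant and the product, each at its lowest located minimum at ωB97X-D/def2-SVP//B3LYP-D3(BJ)/def2-SVP in the gas phase. Its other basis set carries a reaction energy of -24.2 kcal/mol in electronic energy between the reactant and the product, each at its lowest located minimum at ωB97X-D/6-311+G(d,p)//B3LYP-D3(BJ)/def2-SVP in the gas phase.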